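`FC(F)(F)/[CH:6]=[CH:4]/CCC/[CH:5]=[CH:3]/[C:8](F)=[CH2:7]`

C6 carries a trifluoromethyl group and is double-bonded to C4. C4 and C5 are linked by a chain of three methylene groups. C5 is double-bonded to C3, C3 is bonded to C8, and C8 carries a fluorine atom and is double-bonded to the methylene end C7. The step as drawn is `FC(F)(F)/[CH:6]=[CH:4]/CCC/[CH:5]=[CH:3]/[C:8](F)=[CH2:7]>>FC(F)(F)[C@@H:6]1[CH2:7][C:8](F)=[CH:3][C@H:5]2CCC[C@H:4]21`.

As drawn, from left to right, this step is an intramolecular Diels-Alder reaction.

Which bonds must change? C7-C6 forms and C5-C4 forms. C6-C4 drops to a single bond, and so do C7-C8 and C3-C5, while C8-C3 rises to a double bond. The drawn product has a six-membered ring fused to a five-membered ring.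

What might one foresee from these structures alone? The forecaster reasoned that the trifluoromethyl group would pull electron density out of the C6-C4 double bond and make it a willing partner. It reasoned that the fluorine on C8 would stiffen the unit of C7, C8, C3 and C5, and that the short tether would cost something. The forecaster concluded that the barrier would reflect the balance of these effects.

The forecaster argued that the chain would hold C4 and C5 close, so C5-C4 should change before C7-C6. It thought the trifluoromethyl group on C6 would hold C7-C6 back. Both bonds should close through one transition state with no intermediate between. That transition state should sit midway between reactant and product in bond formation.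

Now the path itself. Energies are given in electronic energy at B3LYP-D3(BJ)/def2-SVP in the gas phase and a barrier is counted from the minimum at the reactant end of the path, unless something else is named. Bond orders are Wiberg bond orders in the IAO basis and charges are IAO charges.

In the calculation, the two bonds to read are C7-C6 and C5-C4: 4% into the stretch of the path in which the bonds change, the electronic energy at B3LYP-D3(BJ)/def2-SVP in the gas phase stands at 10.1 kcal/mol above the minimum at the reactant end of the path; C7-C6 is 2.71 Å long (bond order 0.06), C5-C4 is 2.67 Å long (0.06).

Where does the transition state lie? The transition state is reached at 46% of the stretch of the path in which the bonds change.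

How high is the barrier? The calculation gives a 25.2 kcal/mol barrier at ωB97M-V/def2-TZVP//B3LYP-D3(BJ)/def2-SVP in the gas phase, in electronic energy, above the minimum at the reactant end of the path. Beside it stands a 20.0 kcal/mol barrier at B3LYP-D3(BJ)/def2-SVP in the gas phase, in electronic energy, above the minimum at the reactant end of the path. The blind forecast of 24.0 kcal/mol for the barrier in electronic energy above the minimum at the reactant end of the path at B3LYP-D3(BJ)/def2-SVP in the gas phase proved 4.0 kcal/mol too high.

How far have the forming bonds got at the saddle point? The blind forecast that the transition state would be central does not hold: at the transition state the two forming bonds stand, on average, at 36% of their change in bond order; under 40% counts as early and over 60% as late, so it is early; the per cent of the stretch measures something else, the place on the way.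

Do C7-C6 and C5-C4 change together or one after the other? At the transition state, C7-C6 and C5-C4 are about equally far along. C7-C6 has made half of its change by 54% of the stretch of the path in which the bonds change, and C5-C4 has made half of its change by 56% of that stretch. As for the sequence of the two bonds, the blind forecast that C5-C4 would change before C7-C6 along the path stays open: the calculation does not settle it.

How many stages does the path have? The forecast that the path would run in one stage holds: the path runs in one stage.

Now C7-C6 and C5-C4 once more: 74% into the stretch of the path in which the bonds change, the electronic energy at B3LYP-D3(BJ)/def2-SVP in the gas phase stands at 5.8 kcal/mol above the minimum at the reactant end of the path; C7-C6 is 1.91 Å long (bond order 0.78), C5-C4 is 1.98 Å long (0.74).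

The point at 74% of that stretch is not the path's end: its energy stands 44.2 kcal/mol above the minimum at the product end of the path. The step has a reaction energy of -38.4 kcal/mol at B3LYP-D3(BJ)/def2-SVP in the gas phase, in electronic energy, between the minima at the two ends of the path.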